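Every bond stays in place on both sides of this step. Start and end are drawn alike, and I keep that in mind as I read the labels. Here is the molecule: `[c:9]1(-[c:4]2cc([n:5][n:7]2-[c:2]2[cH:3]ccc[c:6]2[CH2:1]C)C(F)(F)F)cc2c(OCC(N2)=O)c[cH:8]1`. The moving part is N7-C2. N7 sits in the pyrazole ring, which also carries a trifluoromethyl group. C2 sits in a benzene ring. The aryl group on C4 is a benzene ring fused to an oxazinone ring, joined through C9. What happens here is a turn about the bond linking two aromatic rings, through the flat form. Around N7-C2, C4 bears an aryl ring, N5 is bare, C6 bears a methylene carbon and C3 bears a hydrogen. A neural network potential named OrbMol v2 gave energies and geometries.

The forecaster reasoned that the ethyl group and the aryl ring on C4 would push the two rings far out of plane at the start, with the benzene ring lying roughly face-on to that aryl ring for some dispersive contact. The twist was judged to stop short of fully perpendicular, as a little conjugation and the stacking offset favoured a tilt. For the path, the forecaster picked the easier of the two flat arrangements, where the ethyl methylene slid past the N5 lone pair at little cost and a hydrogen of that group might even turn toward N5 for a weak attraction. The real clash was placed at H3 against C9, eased by the aryl ring turning perpendicular to the pyrazole and by the wide exterior angles of that ring. Flattening was thought to lose the stacking between the aryl rings but regain some conjugation across N7-C2. The forecaster settled on a moderate barrier, above that of an unhindered ring and far below that of the opposite passage.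

Now I follow the calculated path. At the saddle point C4 faces C3 and N5 faces C6. The torsion angle C4-N7-C2-C6 measures 180° in the transition state. I start with the geometry. In the first minimum the twist of one ring against the other is about 60°, at the saddle point 1°, in the second minimum about 65°. On the twist at the start the forecaster offered 72°, which is about 12° too wide. I check the atoms that pass each other. Where C4 passes C3, the nearest approach is C9···H3 at 2.20 Å. Where N5 passes C6, the nearest approach is N5···H1 at 2.29 Å. Then I look at the moving bond and its surroundings. At the transition state the angle C4-N7-C2 comes to 131°; it is 127° in the first minimum and 127° in the second minimum. N7-C2 comes to 1.45 Å in the transition structure, against 1.43 Å in the first minimum and 1.43 Å in the second minimum. The group joined through C4-C9 turns as well. Next come the energies. Gas-phase electronic energy is meant, counted from the starting form. I read off an 11.2 kcal/mol barrier. The path was traced from one initial conformer. The end minus the start comes to 0.8 kcal/mol, and the two count as level. For the barrier the forecast came to 7.5 kcal/mol, 3.7 kcal/mol too low. I note where these values come from. The potential aims to copy ωB97M-V with def2-TZVPD. I stop at this passage. The passage with C4 facing C6 was not computed.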